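`CCC(=O)C(C)(C)[C:3]#[CH:5].C[S:9][OH:1]>>CCC(=O)C(C)(C)/[CH:3]=[CH:5]/[S@:9](C)=[O:1]`

`CC(C)(c1ncco1)[C:3]#[CH:5].C[S:9][OH:1]>>CC(C)(c1ncco1)/[CH:3]=[CH:5]/[S@@:9](C)=[O:1]`

One class holds both reactions shown: taken from left to right as drawn, either one is a syn addition of a sulfenic acid to an alkyne over five centres, giving the vinyl sulfoxide.

The single change between the two structures is one group: the propanoyl member carries a propanoyl group, bonded through its carbonyl carbon, where the oxazol-2-yl member carries an oxazol-2-yl ring, bonded through the ring carbon between nitrogen and oxygen. On the left-hand side of each reaction stand two molecules: a terminal alkyne with its triple bond between C3 and C5, and the sulfenic acid, in which a methyl group and O1 sit on S9 and H1 sits on O1. The right-hand side holds one molecule, the vinyl sulfoxide. Two bonds are new there in both members, C3-H1 and C5-S9, and O1-H1 is gone. C3-C5, triple on the left-hand side, is drawn double on the right-hand side, and the sulfur-oxygen bond, single on the left-hand side, is drawn double. In each member the changed group stands on the carbon that bears the two methyl groups, and that carbon is bonded to C3. The group lies one carbon away from C3 on both sides of the reaction, on no atom whose bonds change and next to none.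

Lower means further towards the negative; at 1.0 kcal/mol or less apart, two reaction energies are too close to call; both reaction energies are defined alike: the difference between the separate, relaxed molecules of the two sides, with the left-hand side subtracted; the four numbers rest on the structures optimised in the gas phase; the level B3LYP-D3(BJ)/def2-SVP and electronic energy are common to the four reaction energies.

The propanoyl member's reaction energy in the gas phase amounts to -25.5 kcal/mol, the oxazol-2-yl member's to -27.6 kcal/mol; the difference comes to 2.1 kcal/mol, and the lower value belongs to the oxazol-2-yl member.

The propanoyl member has a reaction energy of -25.7 kcal/mol in a conductor-like polarizable continuum model of acetonitrile, the oxazol-2-yl member one of -27.3 kcal/mol, so that the oxazol-2-yl member lies 1.6 kcal/mol lower.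

Subtracting the propanoyl member's reaction energy from the oxazol-2-yl member's gives the energy of a formal exchange: the oxazol-2-yl member's reaction forwards, the propanoyl member's backwards.

The propanoyl member's reaction energy shifts by -0.2 kcal/mol between the gas phase and the conductor-like model of acetonitrile; the oxazol-2-yl member's shifts by +0.3 kcal/mol; the difference was -2.1 kcal/mol and becomes -1.6 kcal/mol: a change of 0.5 kcal/mol.

For this class the count runs over 217 pairs, which draw on 172 reactions: signs aside, the median is 0.7 kcal/mol for a reaction energy's shift and 0.5 kcal/mol for a difference's change, and 0.9 kcal/mol bounds the change in eight pairs out of ten; of 144 pairs with a lower member in the gas phase, that member is still the lower in the conductor-like model of acetonitrile in 133, the other one in none, and the call is too close in 11; that count includes this pair.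

If the pair is a new one of this class, the difference in the conductor-like model of acetonitrile can be put equal to the one in the gas phase, a rule that is off by 0.9 kcal/mol or less eight times out of ten; the ranking is kept in 133 of 144 ranked pairs; single reaction energies are shifted more, but less than twice as much: 0.7 kcal/mol against 0.5 kcal/mol in the median; the 0.9 kcal/mol reflects how the differences scatter, not how accurate the continuum model is.

Carried over unchanged, this pair's difference would be off by 0.5 kcal/mol, within the 0.9 kcal/mol allowed; the ranking is the same both times: the oxazol-2-yl member lies lower in the gas phase and in the conductor-like model of acetonitrile.

How often such an estimate holds was counted on some computed cases of the class; for further cases it may hold less often.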